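Let us start with what is drawn on the board. The reactant is `C[C:4]1=[CH:3][O:8][C:7]1=O`, a ring of four atoms. C4 carries a methyl group and is doubly bonded to C3, which carries a hydrogen. C3 is joined to the ring oxygen O8, O8 to the carbonyl carbon C7, and C7 closes the ring back to C4. C7 also bears the carbonyl oxygen outside the ring. The products are `[CH:3]#[C:4]C` and `O=[C:7]=[O:8]`. So the ring has to come apart across two opposite sides: C7-C4 breaks and C3-O8 breaks. What remains on either side tightens up. As drawn, C4-C3 goes on to a triple bond in one fragment, and C7-O8 rises to a double bond in the other.

Before we look at any number, we have a forecast made from the structures alone. The forecaster reasoned that C3-O8 is the bond on the alkyl-oxygen side of the ester, the one that lactones should give up most readily. Stretching it would let the two oxygens share charge as a carboxylate-like unit, and C3 and C4 would keep the electrons that build the triple bond. The forecaster argued that opening C7-C4 at the start would need a vinyl anion beside an acylium-like carbon, which it thought much less favourable. So it expected C3-O8 to change before C7-C4. It expected no intermediate, so the path should run in one stage. The forecaster judged that the stable products and the opening of the small ring should place the transition state in the middle of the path. For the same reasons it expected a moderate barrier.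

Now we walk the path. We need our conventions on the board: the level is B3LYP-D3(BJ)/def2-SVP in the gas phase and the energies are given in electronic energy, unless something else is named; a barrier is counted from the minimum at the reactant end of the path. For the bonds, the bond orders are of Wiberg's kind, in the IAO basis and the charges are IAO charges.

We begin near the reactant end and look at the two ring bonds that have to go: 2% into the stretch of the path in which the bonds change, the electronic energy at B3LYP-D3(BJ)/def2-SVP in the gas phase stands at 5.5 kcal/mol above the minimum at the reactant end of the path; C7-C4 is 1.49 Å long (bond order 0.94), C3-O8 is 1.52 Å long (0.90).

From here we keep our eyes on the same two bonds, C7-C4 and C3-O8, and move on to the top of the profile. Where does the top lie? The transition state comes at 58% of the stretch of the path in which the bonds change. At that place in the four-membered ring of reacting atoms, 58% into the stretch of the path in which the bonds change, the electronic energy at B3LYP-D3(BJ)/def2-SVP in the gas phase stands at 40.3 kcal/mol above the minimum at the reactant end of the path; C7-C4 is 1.78 Å long (bond order 0.52), C3-O8 is 2.07 Å long (0.26).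

On the location of the saddle point, the blind forecast that the transition state would be central does not hold: judged by how far the bond changes have come, the transition state is late.

How do the two breaking bonds stand relative to each other there? At the transition state, C7-C4 is less advanced than C3-O8. Along the whole stretch, C3-O8 reaches half of its change at 46% of the stretch of the path in which the bonds change, and C7-C4 reaches half of its change at 60% of that stretch. Turning to the sequence: the blind forecast that C3-O8 would change before C7-C4 along the path has the numbers leaning in its favour: they put C3-O8 ahead, though not by enough on every measure for a firm call.

The forecast that the path would run in one stage holds: the path has a single stage.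

That leaves the height of the climb. For the path itself the calculation gives a barrier of 40.3 kcal/mol in electronic energy above the minimum at the reactant end of the path at B3LYP-D3(BJ)/def2-SVP in the gas phase. A single-point energy on the same geometries yields a barrier of 43.0 kcal/mol in electronic energy above the minimum at the reactant end of the path at ωB97M-V/def2-TZVP//B3LYP-D3(BJ)/def2-SVP in the gas phase. As for the height, the blind forecast of 31.0 kcal/mol for the barrier in electronic energy above the minimum at the reactant end of the path at B3LYP-D3(BJ)/def2-SVP in the gas phase lies 9.3 kcal/mol under the calculated value.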